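How high is the barrier of this step, when I keep seeing several different numbers for it?

Let us start with the drawing: `Clc1cccc([C:3]#[N+:5][O-:4])c1.C[C:6]#[CH:9]>>C[c:6]1[o:4][n:5][c:3](-c2cccc(Cl)c2)[cH:9]1`. C3 carries the chlorophenyl ring and is joined to N5, which carries O4. On the other partner, C6 carries the methyl group and C9 carries a hydrogen. As drawn, from left to right, this step is a 1,3-dipolar cycloaddition of a nitrile oxide to an alkyne. Two bonds form, C3-C9 and O4-C6. The product has a five-membered ring made of O4, N5, C3, C9 and C6.

From these structures the forecaster reasoned that the linear dipole would have to bend considerably, at a cost in energy. It thought the alkyne would bend at both carbons as well. The forecaster judged this alkyne a poorly polarized, rather unreactive partner. The chlorine on the ring should have a small effect on the dipole, it reasoned. A barrier above that of an activated partner would result. The forecaster reasoned that gaining an aromatic isoxazole ring should make the step strongly downhill.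

Before any energy can mean anything, we have to fix a convention: the level is ωB97M-V/def2-TZVP//B3LYP-D3(BJ)/def2-SVP in the gas phase, the energies are given in electronic energy and a barrier is counted from the separated molecules, unless something else is named. On that footing the calculation finds a 14.6 kcal/mol barrier in electronic energy above the separated molecules at ωB97M-V/def2-TZVP//B3LYP-D3(BJ)/def2-SVP in the gas phase. Concerning that height, the blind forecast of 14.0 kcal/mol for the barrier in electronic energy above the separated molecules at ωB97M-V/def2-TZVP//B3LYP-D3(BJ)/def2-SVP in the gas phase turned out 0.6 kcal/mol too low, which counts as a hit.

That is one number, and the same saddle point has others beside it. First, ask where the count starts. The two partners also form a complex at the reactant end of the path, and counting from that minimum yields an 18.6 kcal/mol barrier in electronic energy above the complex of the two partners at ωB97M-V/def2-TZVP//B3LYP-D3(BJ)/def2-SVP in the gas phase. Counted from the complex of the two partners the barrier in electronic energy at B3LYP-D3(BJ)/def2-SVP in the gas phase is 6.4 kcal/mol higher than counted from the separated molecules. Keep basis-set superposition in mind: with a double-zeta basis, partners that sit close use each other's basis functions, so the complex and the saddle point both come out a few kcal/mol too low relative to the separated molecules.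

Next, ask which method supplies the energies. Keeping the structures of the saddle point and of the minima on both sides as B3LYP-D3(BJ)/def2-SVP gave them, the barrier in electronic energy above the separated molecules in the gas phase is 10.4 kcal/mol at B3LYP-D3(BJ)/def2-SVP, 13.7 kcal/mol at B3LYP/6-31G(d), 10.7 kcal/mol at PBE0-D3(BJ)/def2-SVP, 14.3 kcal/mol at ωB97X-D/def2-SVP and 14.6 kcal/mol at ωB97M-V/def2-TZVP. Taking one shift at a time, going from B3LYP-D3(BJ)/def2-SVP to B3LYP/6-31G(d)//B3LYP-D3(BJ)/def2-SVP, in electronic energy in the gas phase, raises the barrier, counted from the separated molecules, by 3.3 kcal/mol. Another comparison is this one: going from B3LYP-D3(BJ)/def2-SVP to ωB97X-D/def2-SVP//B3LYP-D3(BJ)/def2-SVP, in electronic energy in the gas phase, raises the barrier, counted from the separated molecules, by 3.9 kcal/mol. Going from B3LYP-D3(BJ)/def2-SVP to PBE0-D3(BJ)/def2-SVP//B3LYP-D3(BJ)/def2-SVP, in electronic energy in the gas phase, moves the barrier, counted from the separated molecules, by 0.3 kcal/mol: the two values count as about the same.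

The continuum media come last. At B3LYP-D3(BJ)/def2-SVP, in electronic energy, a conductor-like polarizable continuum model of toluene in place of the gas phase raises the barrier, counted from the separated molecules, by 1.1 kcal/mol, and at B3LYP-D3(BJ)/def2-SVP, in electronic energy, the SMD (solvation model based on density) continuum model of toluene in place of the gas phase raises the barrier, counted from the separated molecules, by 1.6 kcal/mol. At B3LYP-D3(BJ)/def2-SVP, in electronic energy, a conductor-like polarizable continuum model of acetonitrile in place of the gas phase raises the barrier, counted from the separated molecules, by 2.1 kcal/mol, and at B3LYP-D3(BJ)/def2-SVP, in electronic energy, the SMD (solvation model based on density) continuum model of acetonitrile in place of the gas phase raises the barrier, counted from the separated molecules, by 1.9 kcal/mol.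

Now look at where the step leads. The path has a reaction energy of -82.2 kcal/mol in electronic energy between the minima at the two ends of the path at ωB97M-V/def2-TZVP//B3LYP-D3(BJ)/def2-SVP in the gas phase. The same path also has a reaction energy of -76.0 kcal/mol in electronic energy between the minima at the two ends of the path at B3LYP-D3(BJ)/def2-SVP in the gas phase. The two sides have a reaction energy of -86.1 kcal/mol in electronic energy between the separate, relaxed molecules of the two sides at ωB97M-V/def2-TZVP//B3LYP-D3(BJ)/def2-SVP in the gas phase. The blind forecast of -65.0 kcal/mol for the reaction energy in electronic energy between the separate, relaxed molecules of the two sides at ωB97M-V/def2-TZVP//B3LYP-D3(BJ)/def2-SVP in the gas phase turned out 21.1 kcal/mol too high.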